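How high is the barrier for `CC[C:3]#[N+:4][N-:1]/[C:7](C)=[N:9]/C1CC1>>CC[c:3]1[n:4][n:1][c:7](C)[n:9]1C1CC1`, and how far does that number differ from one level of theory to another?

Start with the bonds. One new bond has to be made, C3-N9, and the drawing shows none that breaks. N9 carries the cyclopropyl group and C3 carries the ethyl group. The chain between them runs through N4, N1 and C7, so joining its two ends closes a five-membered ring. The bonds along that chain are redrawn as well: C3-N4 is triple on the left and a ring bond on the right, C7-N9 drops to a single bond, and N1-C7 gains double-bond character.

As drawn, from left to right, this step is a ring closure of an N-imidoyl nitrile imine to a 4H-1,2,4-triazole.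

That leaves three open questions. How high does the saddle point stand above the reactant? How much energy does the ring closure release? And how far do those two answers differ from level to level?

The saddle point and the minima on both sides were optimised at B3LYP-D3(BJ)/def2-SVP in gas phase, and each further level here is a single-point energy on those same geometries. Unless the sentence names something else, read every energy as electronic energy at B3LYP-D3(BJ)/def2-SVP in the gas phase and every barrier as measured from the reactant at its lowest located minimum.

For the closure of C3-N9, the calculation gives a 4.7 kcal/mol barrier at B3LYP-D3(BJ)/def2-SVP in the gas phase, in electronic energy, above the reactant at its lowest located minimum. The whole step from reactant to product comes out with a -54.7 kcal/mol reaction energy at B3LYP-D3(BJ)/def2-SVP in the gas phase, in electronic energy, between the reactant and the product, each at its lowest located minimum.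

What happens when the basis set alone is exchanged? B3LYP-D3(BJ)/6-31G(d) answers that question for this saddle point. The single point there delivers a 3.6 kcal/mol barrier at B3LYP-D3(BJ)/6-31G(d)//B3LYP-D3(BJ)/def2-SVP in the gas phase, in electronic energy, above the reactant at its lowest located minimum. In electronic energy in the gas phase, the change from B3LYP-D3(BJ)/def2-SVP to B3LYP-D3(BJ)/6-31G(d)//B3LYP-D3(BJ)/def2-SVP lowers the barrier, counted from the reactant at its lowest located minimum, by 1.1 kcal/mol. For the step as a whole, the same single points yield a -57.0 kcal/mol reaction energy at B3LYP-D3(BJ)/6-31G(d)//B3LYP-D3(BJ)/def2-SVP in the gas phase, in electronic energy, between the reactant and the product, each at its lowest located minimum.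

Now stay with that basis set and take B3LYP/6-31G(d). Here the saddle point comes out with a 5.2 kcal/mol barrier at B3LYP/6-31G(d)//B3LYP-D3(BJ)/def2-SVP in the gas phase, in electronic energy, above the reactant at its lowest located minimum. In electronic energy in the gas phase, the change from B3LYP-D3(BJ)/def2-SVP to B3LYP/6-31G(d)//B3LYP-D3(BJ)/def2-SVP moves the barrier, counted from the reactant at its lowest located minimum, by 0.5 kcal/mol: the two values count as about the same. The product end of the path stands at a -53.8 kcal/mol reaction energy at B3LYP/6-31G(d)//B3LYP-D3(BJ)/def2-SVP in the gas phase, in electronic energy, between the reactant and the product, each at its lowest located minimum.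

Last, with another functional and another basis set on the same saddle point, the single point delivers a 5.4 kcal/mol barrier at M06-2X/6-311+G(d,p)//B3LYP-D3(BJ)/def2-SVP in the gas phase, in electronic energy, above the reactant at its lowest located minimum. The ring closure as a whole comes to a -60.2 kcal/mol reaction energy at M06-2X/6-311+G(d,p)//B3LYP-D3(BJ)/def2-SVP in the gas phase, in electronic energy, between the reactant and the product, each at its lowest located minimum. In electronic energy in the gas phase, the change from B3LYP-D3(BJ)/def2-SVP to M06-2X/6-311+G(d,p)//B3LYP-D3(BJ)/def2-SVP moves the barrier, counted from the reactant at its lowest located minimum, by 0.7 kcal/mol: the two values count as about the same.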